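Take the reaction as drawn: `N#Cc1ccc([N:9]=[N+:4]=[N-:2])cc1.C/[CH:5]=[CH:6]/C=O>>C[C@@H:5]1[N:9](c2ccc(C#N)cc2)[N:4]=[N:2][C@H:6]1C=O`. What sits on the reacting atoms? On the azide, N9 carries a benzene ring, and that ring has a cyano group at the para position, across from N9. N9 is bonded to N4, the middle nitrogen, which bears a formal positive charge, and N4 is bonded to N2, the end nitrogen, which bears a formal negative charge and carries no other group. On the alkene, C5 carries a methyl group and one hydrogen, C6 carries an aldehyde group and one hydrogen, and you can see these two groups drawn trans across the C5-C6 double bond. The carbonyl carbon is attached directly to C6. The step drawn here, read from left to right, is a 1,3-dipolar cycloaddition of an azide to an alkene.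

Which atoms meet? Follow the labels and you pair N9 with C5 and N2 with C6. Two bonds form: N9-C5 and N2-C6. And what becomes of the bonds you started with? N9-N4 drops to a single bond, and C5-C6 drops to a single bond. What do you have at the end? A neutral ring of five atoms, with a nitrogen-nitrogen double bond between N4 and N2. In that ring N9 bears the cyano-substituted benzene ring, C5 bears the methyl group, and C6 bears the aldehyde group, and both carbons are drawn as stereocentres.

Counted from the separated molecules: electronic energies, gas phase, geometries from B3LYP-D3(BJ)/def2-SVP throughout. This step's barrier is 12.0 kcal/mol at B3LYP-D3(BJ)/def2-SVP and 16.7 kcal/mol at B3LYP-D3(BJ)/def2-TZVP: it moves by +4.7 kcal/mol. Among the 443 steps of its class computed alike the median move is +4.2 kcal/mol; between +3.4 kcal/mol and +5.3 kcal/mol lie eight of ten: this step lies inside that span. A next step of this class computed alike: its barrier at B3LYP-D3(BJ)/def2-SVP plus the class's median, give or take 1.1 kcal/mol, is what to expect at B3LYP-D3(BJ)/def2-TZVP: it held in eight of ten or more of these steps. On this step itself 12.0 kcal/mol with the median added gives 16.2 kcal/mol, 0.5 kcal/mol from the 16.7 kcal/mol at B3LYP-D3(BJ)/def2-TZVP: within that allowance.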